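As drawn in `CC(C)C[C:6]#[N+:4][S-:8].CS[CH:7]=[CH2:9]>>CS[C@@H:7]1[S:8][N:4]=[C:6](CC(C)C)[CH2:9]1`, an isobutyl group sits on C6 of the nitrile sulfide and a methylthio group on C7 of the alkene, while C9 carries hydrogens alone. The step drawn here, read from left to right, is a 1,3-dipolar cycloaddition of a nitrile sulfide to an alkene. The reacting part of the nitrile sulfide `CC(C)C[C:6]#[N+:4][S-:8]` is a chain of three atoms: C6, N4 and S8. C6 is joined to N4 by a triple bond, and N4 carries a formal positive charge; S8 is the end of the chain and carries a formal negative charge. The isobutyl group is attached to C6 through its methylene carbon, and the branched carbon stands next to that methylene. The alkene `CS[CH:7]=[CH2:9]` has no formal charges. C7 and C9 are joined by a double bond; C7 bears one hydrogen and the sulfur of the methylthio group, and C9 is a methylene end with two hydrogens. That sulfur is not a reacting atom: it keeps its methyl group and its bond to C7. Two bonds form in this step. C6-C9 forms between the carbon end of the chain and the methylene end of the alkene, and S8-C7 forms between the sulfur end of the chain and the carbon that bears the methylthio group. C9-C7 drops to a single bond. C6-N4 drops to a double bond, and the formal charges on N4 and S8 are gone. The product `CS[C@H:7]1[CH2:9][C:6](CC(C)C)=[N:4][S:8]1` has a new five-membered ring, closed from S8, N4, C6, C9 and C7. C7 now bears S8, the methylthio group, C9 and one hydrogen, and is drawn as a stereocentre of defined configuration; C6 bears the isobutyl group, C9 and the double bond to N4. Counted from the complex of the two partners: electronic energies, gas phase, geometries from B3LYP-D3(BJ)/def2-SVP throughout. The two molecules first bind to a complex that lies 11.0 kcal/mol below them at B3LYP-D3(BJ)/def2-SVP; from the separated molecules the saddle point stands at 0.7 kcal/mol: the barriers here count from the complex, where the climb starts. The depth of the complex is no sharp number here: in a double-zeta basis close partners borrow each other's basis functions, and that lowers both the complex and the transition state by a few kcal/mol against the separated molecules. This step's barrier is 11.7 kcal/mol at B3LYP-D3(BJ)/def2-SVP and 12.4 kcal/mol at B3LYP-D3(BJ)/def2-TZVP: it moves by +0.7 kcal/mol. Its class, 667 steps computed alike, has a median of +0.7 kcal/mol for that change, with eight of ten from +0.1 kcal/mol to +1.1 kcal/mol: this step lies inside that span. A next step of this class computed alike: its barrier at B3LYP-D3(BJ)/def2-SVP plus the class's median, give or take 0.6 kcal/mol, is what to expect at B3LYP-D3(BJ)/def2-TZVP: it held in eight of ten or more of these steps. On this step itself 11.7 kcal/mol with the median added gives 12.4 kcal/mol, 0.0 kcal/mol from the 12.4 kcal/mol at B3LYP-D3(BJ)/def2-TZVP: within that allowance; taken as it is, the barrier at B3LYP-D3(BJ)/def2-SVP misses that at B3LYP-D3(BJ)/def2-TZVP by 0.7 kcal/mol; this step is one of the 667 steps counted.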